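The forecaster thought of the alkene in the substrate as an alkene with two acceptors, one on each of its carbons. The reaction as drawn is `c1(OC)c(c(oc(c1CO)/[CH:5]=[CH:6]/C(OC)=O)=O)CO.[CH:1]1=[CH:8]C[CH:3]=[CH:2]1>>[C@H:6]1(C(=O)OC)[C@H:3]2[CH:2]=[CH:1][C@H:8](C2)[C@@H:5]1c1oc(=O)c(c(c1CO)OC)CO`. The reaction is a Diels-Alder reaction. The forecaster saw the structures, the changing bonds, the method and what was asked, and no number. C6 carries the ester group and C5 carries a six-membered ring that holds one ring oxygen. C8 and C3 are the two ends of the diene in the cyclopentadiene. C5-C8 and C6-C3 form between the two molecules. In the product C6-C5, C8-C1 and C2-C3 have dropped to single bonds, and C1-C2 has risen to a double bond.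

Two acceptors should lower the empty orbital of the alkene, and that should lower the barrier. The forecaster reasoned that the ring would be a weaker acceptor than it first looked. Its methoxy group should donate into the ring. The hydroxymethyl group next to the attachment point should twist the ring out of the alkene plane, and that should reduce conjugation. The forecaster inferred a single figure for the barrier from these points. For the two new bonds, the forecaster argued that the ester group would be the better acceptor and would polarise the alkene. That should make C5, the carbon beta to the ester, the more electrophilic site. Charge from the diene should build up on C6 and into the ester group. The forecaster expected C5-C8 to be the shorter, more advanced bond and C6-C3 to be the longer one. The competing acceptor effect of the ring should temper this imbalance, and the forecaster settled on one figure for each length.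

The neural network potential OrbMol v2 gave energies and geometries. The potential stands in for ωB97M-V with def2-TZVPD. A small network trained on related steps at the potential's target DFT level corrected both geometries and energies. Barriers are counted from the separated molecules, in gas-phase electronic energy. The computation gives a 10.4 kcal/mol barrier. The blind guess of 11.0 kcal/mol for the barrier ended up 0.6 kcal/mol too high. For the step as a whole there is a -29.2 kcal/mol reaction energy between the separate, relaxed molecules of both sides. The barrier comes from one initial conformer.

The new bonds of the product appear with a C5-C8 separation of 1.57 Å in the path's last minimum and C6-C3 at 1.55 Å at the product end. Bond orders (Wiberg) and charges were taken from GFN2-xTB. The two forming bonds show a bond order of 0.31 for C5-C8 in the transition state and a bond order of 0.35 for C6-C3. The alkene bond of the substrate has a bond order of 1.40 for C6-C5. Within the diene unit the values are a bond order of 1.45 for C8-C1, a bond order of 1.42 for C1-C2 and a bond order of 1.42 for C2-C3.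

The optimised saddle point shows C5-C8 of length 2.22 Å at the transition state. The guess of 2.17 Å for C5-C8 came out 0.05 Å too short. The other new bond stands with C6-C3 at 2.16 Å in the transition structure. The forecast of 2.32 Å for C6-C3 lay 0.16 Å too long. The guess that C5-C8 would be the shorter, more advanced bond did not hold, as C6-C3 is the shorter one at this saddle point.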